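Two bonds have to go: in `CN(C)C(=O)[C@@:3]1(C(F)(F)F)[CH2:9][C:7](=O)[O:8]1>>CN(C)C(=O)[C:3](C(F)(F)F)=[CH2:9].O=[C:7]=[O:8]`, C9-C7 breaks and C3-O8 breaks. C9-C3 rises to a double bond, and O8-C7 gains double-bond character. The reactant holds a four-membered ring. C3 carries the trifluoromethyl group and the dimethylamide group, and C9 is a methylene end. C3 and C9 remain in `C=C(C(=O)N(C)C)C(F)(F)F`, while C7, O8 and the carbonyl oxygen on C7 leave as `O=C=O`.

As drawn, from left to right, this step is a loss of carbon dioxide from a beta-lactone ([2+2] cycloreversion to an alkene).

How high is the saddle point that connects these two ends? What do we mean when we say "the barrier", given that one saddle point carries several numbers? And how far does the number move when we keep the structures and change the method?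

We fix our bookkeeping before we write anything down: the level is ωB97M-V/def2-TZVP//B3LYP-D3(BJ)/def2-SVP in the gas phase and the energies are given in electronic energy, unless something else is named; a barrier is counted from the reactant at its lowest located minimum. Our reference for this step is a barrier of 51.0 kcal/mol in electronic energy above the reactant at its lowest located minimum at ωB97M-V/def2-TZVP//B3LYP-D3(BJ)/def2-SVP in the gas phase.

Now we walk from that bare figure through the other kinds of energy, with the same saddle point and the same reactant minimum. Zero-point vibration enters at the start of the walk, and we write a barrier of 48.5 kcal/mol in electronic energy with zero-point energy above the reactant at its lowest located minimum at ωB97M-V/def2-TZVP//B3LYP-D3(BJ)/def2-SVP in the gas phase. Thermal terms bring us to a barrier of 48.9 kcal/mol in enthalpy above the reactant at its lowest located minimum at ωB97M-V/def2-TZVP//B3LYP-D3(BJ)/def2-SVP in the gas phase.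

The free energy of activation is the free-energy difference between the transition state and the reactant, the quantity that enters the rate of the step. For this saddle point we write a barrier of 47.8 kcal/mol in free energy (harmonic, 1 atm) above the reactant at its lowest located minimum at ωB97M-V/def2-TZVP//B3LYP-D3(BJ)/def2-SVP in the gas phase. The low modes can be handled another way, and the board then carries a barrier of 48.0 kcal/mol in free energy (low modes after Grimme, 1 atm) above the reactant at its lowest located minimum at ωB97M-V/def2-TZVP//B3LYP-D3(BJ)/def2-SVP in the gas phase. With the standard state moved, we write a barrier of 48.0 kcal/mol in free energy (low modes after Grimme, 1 M) above the reactant at its lowest located minimum at ωB97M-V/def2-TZVP//B3LYP-D3(BJ)/def2-SVP in the gas phase and a barrier of 47.8 kcal/mol in free energy (harmonic, 1 M) above the reactant at its lowest located minimum at ωB97M-V/def2-TZVP//B3LYP-D3(BJ)/def2-SVP in the gas phase. Read on the geometry's own level, going from electronic energy to free energy (low modes after Grimme, 1 atm) at B3LYP-D3(BJ)/def2-SVP in the gas phase lowers the barrier, counted from the reactant at its lowest located minimum, by 3.0 kcal/mol.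

Now we hold the geometries still and change the method alone. With the saddle point and the minima on both sides kept as optimised at B3LYP-D3(BJ)/def2-SVP, the barrier in electronic energy above the reactant at its lowest located minimum in the gas phase comes to 43.1 kcal/mol at B3LYP-D3(BJ)/def2-SVP, 48.6 kcal/mol at PBE0-D3(BJ)/def2-SVP, 46.3 kcal/mol at PBE0-D3(BJ)/def2-TZVP and 51.0 kcal/mol at ωB97M-V/def2-TZVP. Set against the geometry's own method, in electronic energy in the gas phase, the change from B3LYP-D3(BJ)/def2-SVP to PBE0-D3(BJ)/def2-SVP//B3LYP-D3(BJ)/def2-SVP raises the barrier, counted from the reactant at its lowest located minimum, by 5.5 kcal/mol. Likewise, in electronic energy in the gas phase, the change from B3LYP-D3(BJ)/def2-SVP to PBE0-D3(BJ)/def2-TZVP//B3LYP-D3(BJ)/def2-SVP raises the barrier, counted from the reactant at its lowest located minimum, by 3.3 kcal/mol.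

Where does the step lead? The step shows a reaction energy in electronic energy between the minima at the two ends of the path at B3LYP-D3(BJ)/def2-SVP in the gas phase that comes to -13.0 kcal/mol. The step also shows a reaction energy in electronic energy between the minima at the two ends of the path at ωB97M-V/def2-TZVP//B3LYP-D3(BJ)/def2-SVP in the gas phase that comes to -11.5 kcal/mol.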